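I need the bonds to make and to break, and I read them off the labels in `CO[C:2](=[CH2:1])/[CH:6]=[CH:9]/C.CC(=O)[C:7]#[CH:8]>>CO[C:2]1=[CH:6][C@H:9](C)[C:7](C(C)=O)=[CH:8][CH2:1]1`. C1-C8 forms. C9-C7 forms. Those are the two new bonds, and they close a six-membered ring through C1, C2, C6, C9, C7 and C8. No atom leaves either molecule. C1-C2 drops to a single bond. C6-C9 drops to a single bond. C2-C6 rises to a double bond. C8-C7 goes from triple to double. I place the groups next. The methoxy group stays on C2, the methyl group on C9 and the acetyl group on C7. C8 keeps its hydrogen.

The step drawn here, read from left to right, is a Diels-Alder reaction with an alkyne as the dienophile. Turning an acyl group about its bond to the alkyne carbon can give more than one saddle point, and only one of them is given here, so its barrier is not shown to be the lowest; in a check of twelve reactions of ester and ketone alkynes (b3lyp-d3bj with def2-svp, three starts each, one group turned) two or three were found, the next about as high as the lowest on ten.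

I now have three questions. How high is the climb to this saddle point? From where do I count it? What becomes of the number when the structures stay and the level changes? Energies need a convention, and I fix it now: the level is ωB97M-V/def2-TZVP//B3LYP-D3(BJ)/def2-SVP in the gas phase, the energies are given in electronic energy and a barrier is counted from the separated molecules, unless something else is named.

I take the height from the calculation, which finds a barrier that comes to 17.3 kcal/mol in electronic energy above the separated molecules at ωB97M-V/def2-TZVP//B3LYP-D3(BJ)/def2-SVP in the gas phase.

The second question. The two partners also sit in a complex at the reactant end of the path, and that minimum is a starting point of its own. The calculation assigns this zero a barrier that comes to 21.3 kcal/mol in electronic energy above the complex of the two partners at ωB97M-V/def2-TZVP//B3LYP-D3(BJ)/def2-SVP in the gas phase. How far apart do the two zeros lie? Counted from the complex of the two partners the barrier in electronic energy at B3LYP-D3(BJ)/def2-SVP in the gas phase is 5.6 kcal/mol higher than counted from the separated molecules. The depth of the complex is no sharp number here: in a double-zeta basis close partners borrow each other's basis functions, and that lowers both the complex and the transition state by a few kcal/mol against the separated molecules.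

The third question. I hold the geometries fixed and go through the levels. One set of structures, the saddle point and the minima on both sides as optimised at B3LYP-D3(BJ)/def2-SVP, gives a barrier in electronic energy above the separated molecules in the gas phase of 8.3 kcal/mol at B3LYP-D3(BJ)/def2-SVP, 6.8 kcal/mol at B3LYP-D3(BJ)/6-31G(d), 8.9 kcal/mol at PBE0-D3(BJ)/def2-TZVP, 14.8 kcal/mol at ωB97X-D/6-311+G(d,p) and 17.3 kcal/mol at ωB97M-V/def2-TZVP. Now I take each shift against the geometry's own level, one at a time. Set against B3LYP-D3(BJ)/def2-SVP, B3LYP-D3(BJ)/6-31G(d)//B3LYP-D3(BJ)/def2-SVP lowers the barrier, counted from the separated molecules, by 1.5 kcal/mol; both barriers are in electronic energy in the gas phase. I note that and go on. Set against B3LYP-D3(BJ)/def2-SVP, PBE0-D3(BJ)/def2-TZVP//B3LYP-D3(BJ)/def2-SVP moves the barrier, counted from the separated molecules, by 0.6 kcal/mol: the two values count as about the same; both barriers are in electronic energy in the gas phase. One shift remains. Set against B3LYP-D3(BJ)/def2-SVP, ωB97X-D/6-311+G(d,p)//B3LYP-D3(BJ)/def2-SVP raises the barrier, counted from the separated molecules, by 6.5 kcal/mol; both barriers are in electronic energy in the gas phase.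

I close on where the step leads, at the product end of the path. The step has a -58.2 kcal/mol reaction energy in electronic energy between the minima at the two ends of the path at ωB97M-V/def2-TZVP//B3LYP-D3(BJ)/def2-SVP in the gas phase. It also has a -58.8 kcal/mol reaction energy in electronic energy between the minima at the two ends of the path at B3LYP-D3(BJ)/def2-SVP in the gas phase.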